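Begin with the groups beside the metal, and take this step as your map: `[Cu:3]<-1(<-[CH2:2]=[CH:4]1CNC(N1N=C(c2ccco2)C[C@H]1c1ccccc1)=S)([B:1]1OCCO1)<-[C:5]1N(C=CN1c1c(cccc1C)C)c1c(cccc1C)C>>[Cu:3]([C@@H:4](CNC(=S)N1N=C(c2ccco2)C[C@H]1c1ccccc1)[CH2:2][B:1]1OCCO1)<-[C:5]1N(C=CN1c1c(cccc1C)C)c1c(cccc1C)C`

Which ligands does Cu3 hold? The ligands of Cu3 at the start include a dixylyl imidazolylidene carbene and a boryl group. B1 sits in a ring closed by oxygen atoms and an ethylene bridge. Beside these, Cu3 holds the alkene C2-C4 side-on. C2 is the terminal carbon, and C4 carries an arm ending in a thiourea on a dihydropyrazole ring with furyl and phenyl groups. The drawing shows an insertion of an alkene into a copper-boron bond that leaves copper on the inner carbon. Which atoms move? As the drawing has it, C2-B1 forms, and Cu3-B1 and Cu3-C2 break. Cu3 ends bonded to the carbene carbon C5 and to C4, and C4 keeps the thiourea arm. The drawing marks C4 as a stereocentre at the end, beside the one in the dihydropyrazole ring. The neural network potential OrbMol v2 gave both energies and geometries; OrbMol v2 aims to copy ωB97M-V/def2-TZVPD, and a small network trained at that level on similar steps corrected both geometries and energies.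

Could boron land on C4 instead? The drawing set the direction of addition, the calculation did not find it, and the direction with Cu3 on C2 is not covered here. What about the thiourea and the furan? No other reactive group of the molecule was tested. Which spin state applies? All three points were treated with paired spins, as a singlet.

Now let the three points speak, and keep your eye on the metal as you read them. How does boron sit on Cu3 on the way up? Cu3-B1 runs from 2.03 Å in the first minimum to 2.08 Å at the saddle. And the terminal carbon? Cu3-C2 moves from 2.02 Å in the first minimum to 2.01 Å at the saddle point and to 2.90 Å in the second minimum. What happens at the inner carbon? Cu3-C4 stands at 2.00 Å in the transition structure, against 2.10 Å in the first minimum and 1.95 Å in the second minimum. What of the alkene bond itself? C4-C2 moves from 1.39 Å through 1.49 Å in the transition structure to 1.54 Å. Does the carbene stay on the metal? Cu3-C5 is 1.97 Å in the first minimum, 1.89 Å at the saddle and 1.92 Å in the second minimum. Where does boron end up? In the second minimum C2-B1 measures 1.56 Å. No length is given for C2-B1 in the transition structure, where the method is less sure.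

Now turn from the lengths to the energies. Counting starts at the starting minimum, in gas-phase electronic energy. From that starting point you climb a barrier that comes to 11.2 kcal/mol. One initial conformer stands behind the barrier. How far down does the path run? The step ends 20.8 kcal/mol below its start, which leaves a barrier that comes to 32.0 kcal/mol for the way back. The electronic energies hold no zero-point energy. And the steps on either side of this one? Only this step of the cycle was computed.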